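The question is which bonds change in the step `CC1(C)C=Cc2cc(C[C@H](C(=O)c3ccc(O)cc3O)[OH:2])ccc2O1.CN(C)c1cc[n+:4]([C:7](C)=O)cc1.CC(C)C(=O)[O-:5]>>CC1(C)C=Cc2cc(C[C@H](C(=O)c3ccc(O)cc3O)[O:2][C:7](C)=O)ccc2O1.CC(C)C(=O)[OH:5].CN(C)c1cc[n:4]cc1`, how the transition state is built, and how high its barrier stands.

O2 is the oxygen of the secondary hydroxyl group of the substrate, and H2 is the hydroxyl hydrogen on O2. The carbon bearing O2 lies between a methylene group, attached to the fused ring system, and a ketone carbonyl, whose other side carries a phenyl ring with two hydroxyl groups. C7 is the carbonyl carbon of the acetyl group. It bears a methyl group and its carbonyl oxygen, and it is bonded to N4, the ring nitrogen of the acetyl dimethylaminopyridinium. N4 carries the formal positive charge, and the dimethylamino group stands on the ring carbon opposite N4. O5 belongs to the carboxylate group of the isobutyrate, which carries the formal negative charge.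

Comparing the two sides as drawn, O2-C7 and H2-O5 form, while C7-N4 and O2-H2 break. In the products, O2 bears the acetyl group, O5 bears the former H2, and N4 is the neutral ring nitrogen of a pyridine. The drawing shows an acyl transfer from an acyl pyridinium ion to an alcohol, with a carboxylate taking the proton.

What are the bond lengths on either side of the transition state, and at the transition state itself? The reactant side has a C7-N4 length of 1.46 Å at the start of the path and an O2-H2 distance of 0.99 Å at the path's reactant end. The saddle point shows lengths of 2.00 Å for O2-C7 and 1.21 Å for H2-O5 and 1.51 Å for C7-N4 and 1.20 Å for O2-H2. The product side has O2-C7 at 1.35 Å at the product end of the path and an H2-O5 distance of 1.01 Å at the product end of the path.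

What are the bond orders at the transition state? For the bonding itself, the Wiberg bond orders were taken from GFN2-xTB. Among the bonds that form, the computed structure has an O2-C7 bond order of 0.29 at the saddle point and an H2-O5 bond order of 0.42. Among the bonds that break, it has a C7-N4 bond order of 0.85 and an O2-H2 bond order of 0.40.

How high does the barrier lie, and what is the reaction energy? The neural network potential OrbMol v2 gave the energies and geometries. The potential imitates ωB97M-V with def2-TZVPD. A small network taught on like steps at the potential's target DFT level adjusted the electronic energies and left the geometries unchanged. Now the energies: gas-phase electronic energy is meant, measured from the path's first minimum; at the start of the path the molecules lie together as one complex. The calculation assigns this step an activation barrier of 9.2 kcal/mol. For the overall change, it gives a -21.6 kcal/mol reaction energy from start to end of the path, the products staying together as one complex. Just one starting arrangement and conformer of the partners was followed. Zero-point energy is left out of the electronic energies, and a hydrogen moves in this step. A hydrogen bond that is not drawn joins the former H2 to N4 at the end. The path ends with the pyridine off the carbon, and a shallow adduct in between cannot be ruled out at the reference level.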